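`C1[C@H:6]([CH3:2])[C@@H:5]1[C:3]#[N:9]>>C1[CH2:6][CH2:2][N:9]=[C:3]=[CH:5]1`

As drawn, the reactant is a cyclopropane that carries a methyl group and a cyano group on neighbouring ring carbons, and the product is a six-membered ring that holds a cumulated carbon-carbon and carbon-nitrogen double bond pair. Two bonds form, C6-H2 and C2-N9. Two bonds break, C2-H2 and C6-C5.

Reactant end of the path, transition state, product end: in that order, the named atoms' IAO charges, at B3LYP-D3(BJ)/def2-SVP, in e: H2 0.14, 0.23, 0.13; C2 -0.39, -0.24, -0.13; N9 -0.25, -0.33, -0.26; C3 0.12, 0.12, 0.17; C5 -0.17, -0.33, -0.29; C6 -0.09, -0.18, -0.26.

C5 is the ring carbon that bears the cyano group, and the largest shift toward negative charge among the named atoms on the way to the transition state is C5's: 0.16 e.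

C2 is the carbon of the methyl group, the atom that gives up H2 and is joined to the nitrile nitrogen in the product; the largest shift toward positive charge among the named atoms on the way to the transition state is C2's: 0.15 e.

The Wiberg bond orders (IAO basis, at B3LYP-D3(BJ)/def2-SVP) of the bonds that change, again at the reactant end of the path, the transition state and the product end: C6-H2 0.00, 0.54, 0.95; C2-N9 0.00, 0.18, 0.94; C2-H2 0.96, 0.37, 0.00; C6-C5 0.92, 0.23, 0.01; C3-N9 2.85, 2.57, 2.02; C5-C3 1.08, 1.34, 1.79.

C6-C5 is the cyclopropane bond between the two substituted ring carbons, and C2-N9 is the bond that closes the new ring between the methyl carbon and the nitrogen. In the calculation, at the transition state C6-C5, which breaks, has gone through 76% of its change in bond order, the most among the bonds that form or break, and C2-N9, which forms, through 19%, the least.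

The synchronicity at the transition state is 0.79: it is counted only over the bonds that form or break (C6-H2, C2-N9, C2-H2 and C6-C5), not over those that only change their order, and 1 would mean that all of them have gone through the same share of their change in bond order.

The Wiberg orders of an atom's own changing bonds, summed at the reactant end of the path, then at the transition state, then at the product end: C5 (C6-C5 and C5-C3): 2.00, 1.57, 1.80, with its lowest value at the transition state; C2 (C2-N9 and C2-H2): 0.96, 0.55, 0.94, with its lowest value at the transition state.

For this step, in which H2 passes from the methyl carbon to the neighbouring ring carbon within a ring of six reacting atoms, the calculation gives a barrier of 84.5 kcal/mol in electronic energy above the minimum at the reactant end of the path at ωB97M-V/def2-TZVP//B3LYP-D3(BJ)/def2-SVP in the gas phase.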